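Five reacting atoms form the ring at the saddle point of this step: `Clc1cccc([N:2]=[N+:6]=[N-:1])c1.CO/[CH:9]=[CH:3]/C>>CO[C@H:9]1[N:2](c2cccc(Cl)c2)[N:6]=[N:1][C@@H:3]1C`. Three of them are the nitrogens of the azide group in `[N-:1]=[N+:6]=[N:2]c1cccc(Cl)c1`, namely N2, N6 and N1, and two are the alkene carbons of `C/[CH:3]=[CH:9]/OC`, namely C9 and C3. The step drawn here, read from left to right, is a 1,3-dipolar cycloaddition of an azide to an alkene.

Which atoms join? The drawing of the product answers that. N2, the nitrogen that bears the chlorophenyl ring, forms the new bond N2-C9 to the carbon with the methoxy group. N1, the end of the azide chain, forms the new bond N1-C3 to the carbon with the methyl group. C9-C3 drops to a single bond. N2-N6 drops to a single bond. In the product `CO[C@@H:9]1[C@@H:3](C)[N:1]=[N:6][N:2]1c1cccc(Cl)c1`, N2, N6, N1, C3 and C9 make up a five-membered ring.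

Where does the geometry of the saddle point come from? It was optimised at B3LYP-D3(BJ)/def2-SVP, as were the minima on both sides. Every other level in this text is a single point on those structures. What does each of the other levels do to the barrier of this step, and in which direction? And how high is the barrier at each of them?

Unless something else is named, barriers are counted from the separated molecules and given in electronic energy, in the gas phase, at B3LYP-D3(BJ)/def2-SVP. The first level to take differs from the geometry's own in both functional and basis set. With B3LYP-D3(BJ)/def2-SVP as the reference, M06-2X/6-311+G(d,p)//B3LYP-D3(BJ)/def2-SVP gives a barrier, counted from the separated molecules, that is 6.0 kcal/mol higher, in electronic energy in the gas phase. The next level shares its basis set with the geometry's own level and has a different functional: with B3LYP-D3(BJ)/def2-SVP as the reference, ωB97X-D/def2-SVP//B3LYP-D3(BJ)/def2-SVP gives a barrier, counted from the separated molecules, that is 4.5 kcal/mol higher, in electronic energy in the gas phase. The remaining level shares its functional with the one just named and has a different basis set: with B3LYP-D3(BJ)/def2-SVP as the reference, ωB97X-D/def2-TZVP//B3LYP-D3(BJ)/def2-SVP gives a barrier, counted from the separated molecules, that is 8.5 kcal/mol higher, in electronic energy in the gas phase.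

How high, then, is the barrier at each level, with the geometry's own level at the head and the others in the same order? One set of structures, the saddle point and the minima on both sides as optimised at B3LYP-D3(BJ)/def2-SVP, gives a barrier in electronic energy above the separated molecules in the gas phase of 11.9 kcal/mol at B3LYP-D3(BJ)/def2-SVP, 17.9 kcal/mol at M06-2X/6-311+G(d,p), 16.4 kcal/mol at ωB97X-D/def2-SVP and 20.4 kcal/mol at ωB97X-D/def2-TZVP.

What separates the two sides of the step in energy, level by level? For the whole step, from the two reactants to the product, the calculation arrives at a -30.4 kcal/mol reaction energy at B3LYP-D3(BJ)/def2-SVP in the gas phase, in electronic energy, between the separate, relaxed molecules of the two sides. Next stands a -35.1 kcal/mol reaction energy at M06-2X/6-311+G(d,p)//B3LYP-D3(BJ)/def2-SVP in the gas phase, in electronic energy, between the separate, relaxed molecules of the two sides. Then comes a -37.5 kcal/mol reaction energy at ωB97X-D/def2-SVP//B3LYP-D3(BJ)/def2-SVP in the gas phase, in electronic energy, between the separate, relaxed molecules of the two sides. The series closes with a -31.0 kcal/mol reaction energy at ωB97X-D/def2-TZVP//B3LYP-D3(BJ)/def2-SVP in the gas phase, in electronic energy, between the separate, relaxed molecules of the two sides.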